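For the step `Fc1ccccc1[CH2:9][CH2:6][O:3][CH:5]=[O:8]>>[OH:8][CH:5]=[O:3].Fc1ccccc1[CH:9]=[CH2:6]`, how far along its path does the saddle point lie, and does that go with its class?

Start with the bonds that have to be made and broken. H9-O8 forms, H9-C9 breaks and C6-O3 breaks: one new bond and two lost ones. The reactant is the ester `O=COCCc1ccccc1F`, and it comes apart into two molecules, formic acid `O=CO` and the fluorinated styrene `C=Cc1ccccc1F`.

As drawn, from left to right, this step is an ester pyrolysis (syn elimination of an acid from a carboxylic or carbonic ester).

Now walk along the chain of the reactant, with the labels in view: `Fc1ccccc1[CH2:9][CH2:6][O:3][CH:5]=[O:8]`. C9 is the benzylic carbon. It bears the aromatic ring, H9 and one further hydrogen. The ring carries a fluorine on the carbon next to the one joined to C9, and that fluorine stands outside the set of reacting atoms. C6 is a methylene carbon, joined to C9 and to O3. O3 is the ester oxygen that links C6 to C5. C5 is the carbon of the formate group: it carries one hydrogen and the doubly bonded oxygen O8, and it bears no carbon substituent.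

Three further bonds change their order in the same step. C9-C6 rises to a double bond, and this is the vinyl group of the styrene `Fc1ccccc1[CH:9]=[CH2:6]`. O3-C5 rises to a double bond. C5-O8 drops to a single bond. Look at what that does to the two oxygens. O3 begins as the ester oxygen and ends as the carbonyl oxygen of the acid `[OH:8][CH:5]=[O:3]`. O8 begins as the carbonyl oxygen and ends as the hydroxyl oxygen, holding H9. C5 stays bonded to both of them throughout and keeps its own hydrogen. The aromatic ring and its fluorine take part in none of these changes and pass unaltered into the styrene. H9 travels from carbon to oxygen, from C9 to O8. At the saddle point the reacting atoms form a ring of six atoms: H9, C9, C6, O3, C5 and O8, in that order around the ring.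

A bond's progress is the share made of its change in Wiberg bond order from end to end of the path; the energies, electronic, in the gas phase, at B3LYP-D3(BJ)/def2-SVP, count from the minimum at the reactant end of the path. The step has a barrier of 45.2 kcal/mol and a reaction energy of +8.4 kcal/mol. At the saddle point H9-O8 measures 1.27 Å (bond order 0.40), H9-C9 measures 1.36 Å (bond order 0.41) and C6-O3 measures 1.93 Å (bond order 0.42). The 208 steps of its class, computed alike, have a median of 53% for how far the three forming and breaking bonds have come at the saddle point, and eight of ten lie between 50% and 55%; here it is 54% on the mean: this step lies at the upper edge of that span, within a point of its end. Up to a reaction energy of +8.8 kcal/mol, their median, these steps make up the less uphill half, with saddle points at a median of 52%; the other half at 53%: within a point of each other: in this class the two halves do not part; this step is of the less uphill half. Its class beside two others computed alike, in the order of their median reaction energies; each gives that median and the median of how far the bonds have come at the saddle points: a transfer of two hydrogens from a dihydroarene to an alkene, drawn as one step, 33 steps: -39.0 kcal/mol, 40%; a Diels-Alder reaction of a 2-pyrone with an alkene, 34 steps: -13.6 kcal/mol, 40%; this step's class, 208 steps: +8.8 kcal/mol, 53%. A next step of this step's class has 3 points to allow for around the class's median: eight of ten or more of its steps keep within that. At the more reliable ωB97M-V/def2-TZVP the median reaction energy for the Diels-Alder reaction of a 2-pyrone with an alkene would be about -21 kcal/mol in place of -13.6 kcal/mol.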